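The opening thought on seeing `Cc1ccc([C:7](=O)[O:3]/[CH:2]=[CH:4]\[CH:5]=[N:8]\C)cc1>>Cc1ccc([C:7](=O)[N:8](C)/[CH:5]=[CH:4]\[CH:2]=[O:3])cc1` is of an aroyl group that has to travel: it sits on O3 of an enol ester, and the imine nitrogen N8 stands at the other end of a conjugated chain. The step drawn here, read from left to right, is a 1,5-shift of an acyl group from oxygen to nitrogen. C7 is the carbonyl carbon and bears a ring with a para methyl group. On the left, O3 links C7 to C2, C2 is double-bonded to C4, C4 is joined to C5, and C5 is double-bonded to N8, which carries a methyl group. On the right, N8 carries that methyl group, C7 and C5; C5 is double-bonded to C4, and C2 and O3 form an aldehyde group. N8-C7 forms and O3-C7 breaks in the same step, C4-C2 drops to a single bond, C5-C4 rises to a double bond, C2-O3 rises to a double bond, and N8-C5 drops to a single bond.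

The forecaster reasoned that the lone pair on N8 should attack C7 as the ester carbon-oxygen bond broke and the double bonds shifted along the chain. The forecaster argued that an amide would be a far better resting place for an aroyl group than an enol ester. It reasoned that the new aldehyde carbonyl and the conjugation from N8 through to O3 would add to that gain. The forecaster concluded that the step should be strongly exothermic, and it expected this to push the transition state toward the reactant side. The forming bond should then still be long at the saddle point, and the breaking bond should be only moderately stretched. The forecaster expected an early transition state. The imine nitrogen was thought to be only a modest neutral nucleophile. The forecaster judged that the para methyl group should slightly disfavour attack at C7. The forecaster expected both effects to push the barrier up, and it expected the cis double bond to preorganise the geometry for the shift.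

The energies come next: unless something else is named, an energy here is an enthalpy at ωB97M-V/def2-TZVP on geometries from B3LYP-D3(BJ)/def2-SVP in the gas phase, and a barrier is counted from the reactant at its lowest located minimum. The overall balance of the step comes out as a -2.6 kcal/mol reaction energy in enthalpy between the separate, relaxed molecules of the two sides at ωB97M-V/def2-TZVP//B3LYP-D3(BJ)/def2-SVP in the gas phase. At this level, the step is less exothermic than the forecaster expected. The climb itself comes to a barrier of 14.3 kcal/mol in enthalpy above the reactant at its lowest located minimum at ωB97M-V/def2-TZVP//B3LYP-D3(BJ)/def2-SVP in the gas phase. The blind forecast of 27.0 kcal/mol for the barrier in enthalpy above the reactant at its lowest located minimum at ωB97M-V/def2-TZVP//B3LYP-D3(BJ)/def2-SVP in the gas phase was 12.7 kcal/mol too high.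

Next comes the geometry at the top of that climb. The path opens with an O3-C7 distance of 1.38 Å at the reactant end of the path and the saddle point has an O3-C7 distance of 1.55 Å at the transition state. The forecast of 1.65 Å for O3-C7 was 0.10 Å too long, which counts as a hit. The path ends with an N8-C7 distance of 1.43 Å at the product end of the path and the saddle point has an N8-C7 distance of 1.83 Å at the transition state. The forecast of 1.95 Å for N8-C7 was 0.12 Å too long, which counts as a hit. The optimised structure has a single imaginary frequency of 302i cm-1. Of the stretching of the two forming and breaking bonds in the imaginary mode, N8-C7 makes up 78%.

How far each bond has come needs a measure: by bond order is meant the Wiberg bond order in the IAO basis, by charge the IAO charge, at B3LYP-D3(BJ)/def2-SVP. On the attacking nitrogen, the path opens with N8 with a charge of -0.26 e at the reactant end of the path and the saddle point has N8 with a charge of -0.17 e at the transition state. The carbonyl carbon starts with C7 with a charge of 0.52 e at the reactant end of the path and stands at the saddle point with C7 with a charge of 0.50 e at the transition state. Within the chain, the calculation has C5-C4 with a bond order of 1.23 and C4-C2 with a bond order of 1.56. At its two ends stand C2-O3 with a bond order of 1.25 and N8-C5 with a bond order of 1.65. The two bonds at the travelling group show N8-C7 with a bond order of 0.48 and O3-C7 with a bond order of 0.68. N8-C7 has covered 46% of the way to its product bond order, and O3-C7 has covered 30% of the way to its product bond order. On average the two forming and breaking bonds stand at 38% of their change in bond order. The blind forecast that the transition state would be early holds: the saddle point is early.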